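`C[C:1]([O:6][CH2:5][C:8](c1ccccc1F)=[CH2:9])=[S:3]`

Which bonds change in this step, between which atoms, and how far is its reaction energy corrected between two kinds of energy? The ring of reacting atoms holds six atoms, S3, C1, O6, C5, C8 and C9, and the reaction as drawn is `C[C:1]([O:6][CH2:5][C:8](c1ccccc1F)=[CH2:9])=[S:3]>>C[C:1](=[O:6])[S:3][CH2:9][C:8](c1ccccc1F)=[CH2:5]`. The step drawn here, read from left to right, is a [3,3] rearrangement of an O-allylic thiono compound to the S-allylic thiolo compound, drawn as one step. On the left stands a thionoacetate. Its thiocarbonyl carbon is C1, with S3 as the sulfur of that double bond, and O6 links C1 to the methylene carbon C5. C5 is attached to C8, and C8 and C9 are the two carbons of the alkene, with C9 as its terminal methylene carbon. On the right stands a thioacetate, in which S3 links C1 to the methylene carbon C9 and C5 is the terminal methylene carbon of the alkene. The new bond is S3-C9, between the sulfur and a carbon that was an alkene end on the left. The bond that is gone is O6-C5. C1-O6 rises to a double bond, and S3-C1 drops to a single bond. C5-C8 rises to a double bond, and C8-C9 drops to a single bond. C1 carries a methyl group. C8 carries a phenyl ring with a fluorine on an ortho carbon. Everything here is at B3LYP-D3(BJ)/def2-SVP in the gas phase, the geometries and harmonic frequencies too; throughout this class one molecule becomes another; for both reaction energies the reactant side's energy is taken off the product side's: a difference between the reactant and the product, each at its lowest located minimum. This step's reaction energy is -11.8 kcal/mol in electronic energy and -12.8 kcal/mol with zero-point energy: a correction of -1.0 kcal/mol. The correction is a change in zero-point energy, the energy that every vibration keeps even at absolute zero: no molecule is gained or lost here, so the correction reflects stiffer or softer vibrations, not more or fewer of them. Across all classes, over 14,077 computed steps in which one molecule becomes another (none larger than 26 non-hydrogen atoms), the corrections have their median at 0.0 kcal/mol; -0.9 kcal/mol to +1.8 kcal/mol holds four in five; without a class to go by, the estimate is the electronic reaction energy itself, give or take 1.8 kcal/mol. -0.8 kcal/mol is the median correction of 344 counted steps of this one class; four in five of them lie from -1.0 kcal/mol to -0.7 kcal/mol; this step lies at the lower end of that range. The finer rule puts the reaction energy with zero-point energy of a further step of the class at its electronic reaction energy less 0.8 kcal/mol, margin 0.2 kcal/mol (how far that range reaches from its median); a margin here is on the correction alone, not on the reaction energy's own accuracy. This step by the coarser rule: -11.8 kcal/mol unchanged, against -12.8 kcal/mol from the calculation, a gap of 1.0 kcal/mol, inside that rule's margin of 1.8 kcal/mol. By the class's median, -11.8 kcal/mol less 0.8 kcal/mol, the estimate for this step is -12.6 kcal/mol: a gap of 0.2 kcal/mol to the computed -12.8 kcal/mol, inside the class's margin of 0.2 kcal/mol; the nearer estimate is the class's.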